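In `C[C:2]#[C:9]C.COc1ccc([S:5][OH:1])cc1>>COc1ccc([S@@:5](/[C:9](C)=[CH:2]/C)=[O:1])cc1`, the bonds to be made are C2-H1 and C9-S5, and the bond to be broken is O1-H1. The step drawn here, read from left to right, is a syn addition of a sulfenic acid to an alkyne over five centres, giving the vinyl sulfoxide. The alkyne is a four-carbon chain whose two inner carbons, C2 and C9, share the triple bond, and each of them carries one methyl group. The sulfenic acid has its sulfur, S5, on a benzene ring, and a methoxy group stands para to that sulfur on the ring. S5 carries O1 by a single bond, and O1 carries H1. In the product, C2-C9 is a double bond. C9 bears its methyl group and S5, C2 bears its methyl group and the former H1, and S5 and H1 stand cis across that double bond. S5 now carries the ring, C9 and O1, with O1 drawn doubly bonded to it, and S5 is drawn as a stereocentre of one defined configuration. Harmonic frequencies, geometries and energies all come from B3LYP-D3(BJ)/def2-SVP, gas phase; both barriers are heights above the separated molecules; throughout this class two molecules meet at the saddle point. The energy that vibrations keep at absolute zero, the zero-point energy, differs between starting point and saddle point: that difference is added to the electronic barrier. On this step a correction of -1.4 kcal/mol links the electronic barrier, 9.5 kcal/mol, to the barrier with zero-point energy, 8.1 kcal/mol. Among 338 steps of this class the correction runs from -1.6 kcal/mol to -0.7 kcal/mol in four cases of five, with -1.3 kcal/mol as its median; the step told here lies inside that range. With only the electronic barrier of a further step in hand: take off 1.3 kcal/mol, keep 0.6 kcal/mol as margin; at least four of five counted steps lay inside. On this step the rule predicts 8.2 kcal/mol, the calculation finds 8.1 kcal/mol, 0.1 kcal/mol away, inside the margin.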